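Structures first, as drawn: `c1(Cc2cn(nn2)C2CCN(Cc3ccc([N+]([O-])=O)cc3)CC2)ccc([C:5]#[CH:4])cc1.c1([N:8]=[N+:6]=[N-:7])ccc(OC)cc1>>c1(ccc(CN2CCC(n3cc(nn3)Cc3ccc(cc3)-[c:5]3[cH:4][n:8]([n:6][n:7]3)-c3ccc(cc3)OC)CC2)cc1)[N+](=O)[O-]`

The substrate carries a terminal alkyne. C4 bears one hydrogen. C5 bears a benzene ring, and that ring reaches through a methylene group to a triazole. Past that triazole I see a piperidine and a nitrobenzyl group. In the anisyl azide, N8 bears the methoxyphenyl ring. N6 is the central nitrogen. N7 is the terminal one. The product tells me what must form. C4-N8 is a new bond. C5-N7 is a new bond.

The reaction is a cycloaddition of an azide to a terminal alkyne that gives the 1,4-triazole.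

What would one say from the drawing? I turn to the forecaster for that. The forecaster was shown the drawings, the bonds that change, the method and what was asked, but no number. The forecaster reasoned that the barrier had to pay for bending both partners before much bonding was repaid. It judged that neither partner was strongly activated. It concluded that the barrier should stay close to that of simple aryl azides with phenylacetylene. The forecaster expected the C4-N8 contact to be the tighter one at the saddle point. It reasoned that density developing at C5 would be stabilised by the aryl ring. It expected the looser contact at C5-N7, with C5 the more hindered carbon. The neural network potential OrbMol v2 yielded both geometries and energies. The potential imitates ωB97M-V/def2-TZVPD. Geometries and energies both include a correction from a small network taught on related steps at the potential's target DFT level.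

Now I go to the saddle point. The calculation shows lengths of 2.10 Å for C4-N8 and 2.19 Å for C5-N7 at the saddle. The forecast of 2.04 Å for C4-N8 came out 0.06 Å too short. The forecast of 2.27 Å for C5-N7 ended up 0.08 Å too long. Beside those I set C4-N8 measuring 1.35 Å at the product end and C5-N7 measuring 1.36 Å at the end of the path.

Next I want bond orders. GFN2-xTB yielded charges and Wiberg bond orders. The saddle point has a bond order of 0.27 for C4-N8 in the transition structure and a bond order of 0.26 for C5-N7. On the alkyne I find a bond order of 2.52 for C4-C5. On the azide I find a bond order of 1.43 for N8-N6 and a bond order of 2.09 for N6-N7.

Which partner gives charge? The substrate has given up electron density at the transition state, and the anisyl azide has taken up electron density at the saddle point.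

Now the height.

Barriers count from the complex of the two partners, in gas-phase electronic energy. I commit to one figure here: a barrier that comes to 28.8 kcal/mol. The blind guess of 21.0 kcal/mol for the barrier came out 7.8 kcal/mol too low. A single arrangement and conformer of the partners was followed, and a lower one may exist.

What does the product side hold? The step comes out with a reaction energy of -64.2 kcal/mol between the path's two minima.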